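`N#Cc1ccc([C@@:1]2(C(F)(F)F)[CH2:4][C:7](=O)[O:5]2)cc1`

The bonds to watch are C4-C7 and C1-O5, which have to break, and C4-C1 and O5-C7, which each have to end up double, in the reaction as drawn: `N#Cc1ccc([C@@:1]2(C(F)(F)F)[CH2:4][C:7](=O)[O:5]2)cc1>>N#Cc1ccc([C:1](C(F)(F)F)=[CH2:4])cc1.O=[C:7]=[O:5]`. As drawn, from left to right, this step is a loss of carbon dioxide from a beta-lactone ([2+2] cycloreversion to an alkene).

The reactant is a four-membered ring of three carbons and one oxygen. Going round it, C1 is joined to C4, C4 to C7, C7 to O5, and O5 back to C1. These are the four bonds named above, and every bond of the ring is among them.

C1 carries no hydrogen. Besides its two ring bonds it bears a trifluoromethyl group and a benzene ring, and that benzene ring has a cyano group at the position opposite C1. With four different groups on it, C1 is a stereocentre, and the drawing fixes its configuration. C4 is a methylene carbon, with two hydrogens and its two ring neighbours. C7 is the carbonyl carbon of the ester group, with a double bond to an oxygen outside the ring and single bonds to C4 and O5. O5 is the ring oxygen, joined to C7 on one side and to C1 on the other.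

The ring comes apart across two opposite sides: C4-C7 breaks and C1-O5 breaks. The other two sides are opposite each other as well: C4-C1 rises to a double bond, and O5-C7 rises to a double bond. No bond forms between atoms that were not already joined, and no hydrogen leaves its carbon.

One molecule becomes two. New on the right are an alkene, in which C1 keeps its trifluoromethyl group and its benzene ring and is double-bonded to the methylene carbon C4, and a molecule of carbon dioxide, in which C7 holds double bonds to O5 and to the carbonyl oxygen. The stereocentre at C1 is gone.

B3LYP-D3(BJ)/def2-SVP for energies, geometries and harmonic frequencies alike, an ideal gas at 298.15 K and 1 atm; in this class one molecule passes through the saddle point, and barriers count from the reactant at its lowest located minimum. The Gibbs free energy of activation is the electronic barrier plus the changes in zero-point energy and thermal enthalpy, plus the entropy term, which is minus the temperature times the change in entropy. In electronic energy 39.2 kcal/mol, in free energy 36.7 kcal/mol: this reaction's correction comes to -2.5 kcal/mol. One molecule keeps its translation and nearly all its rotation: the entropy term alone comes to -0.6 kcal/mol. 170 reactions of the class are counted: their median correction is -2.9 kcal/mol, and four of five run from -3.4 kcal/mol to -2.3 kcal/mol; here it lies inside that range. Taking 2.9 kcal/mol off the electronic barrier of each of these reactions gave the one in free energy to within 0.6 kcal/mol in at least four cases in five: the margin to keep. Here: 39.2 kcal/mol less 2.9 kcal/mol leaves 36.3 kcal/mol, against 36.7 kcal/mol computed: 0.4 kcal/mol apart, inside the margin. B3LYP-D3(BJ)/def2-SVP puts this step's electronic barrier too low: on the same geometries ωB97M-V/def2-TZVP gives 47.3 kcal/mol.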